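Which groups sit on the reacting atoms? The reaction as drawn is `[CH3:3][OH:1].C1CC1[CH:5]=[O:6]>>[CH2:3]=[O:1].C1CC1[CH2:5][OH:6]`.

The step drawn here, read from left to right, is an uncatalysed transfer of two hydrogens from an alcohol to a carbonyl group.

The alcohol is methanol, `[CH3:3][OH:1]`: C3 is a methyl carbon bearing H3 and two further hydrogens, and its oxygen O1 bears H1. The carbonyl partner is cyclopropanecarbaldehyde, `[O:6]=[CH:5]C1CC1`: C5 is an aldehyde carbon, double-bonded to O6, and it bears one hydrogen and the cyclopropyl group.

Which bonds change? The bond C3-H3 breaks and C5-H3 forms. The bond O1-H1 breaks and O6-H1 forms.

What is new in the products? C3-O1 rises to a double bond, giving formaldehyde, `[CH2:3]=[O:1]`. C5-O6 drops to a single bond, giving cyclopropylmethanol, `[OH:6][CH2:5]C1CC1`: C5 now bears two hydrogens, and O6 bears the former H1.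

The two barriers told here count from the separated molecules; in this class two molecules meet at the saddle point; all at B3LYP-D3(BJ)/def2-SVP in the gas phase, the geometries and harmonic frequencies too. A barrier with zero-point energy is the electronic barrier plus the change in the energy that vibrations retain at absolute zero.

This step's barrier goes from 25.2 kcal/mol in electronic energy to 22.7 kcal/mol with zero-point energy: by -2.5 kcal/mol. Four in five of 131 counted steps of the class show a correction from -2.9 kcal/mol to -2.0 kcal/mol, median -2.4 kcal/mol; this step's correction lies inside that range.

An estimate for a further step of the class: its electronic barrier with 2.4 kcal/mol taken off, give or take 0.5 kcal/mol; at least four counted steps in five bear that out. The rule's answer for this step is 22.8 kcal/mol, the calculated barrier 22.7 kcal/mol; they part by 0.1 kcal/mol: inside the margin. This step's electronic barrier is better taken from ωB97M-V/def2-TZVP, which on the same geometries gives 33.4 kcal/mol.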